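What happens, bond by bond, when these two molecules meet, and how high is the barrier on the way?

Let us take that patiently, and start with what the drawings themselves tell us. The first partner is `C1C[N+:5]([O-:7])=[CH:2]C1`. Its ring has five atoms. N5 sits in that ring, carries a formal positive charge and bears O7, which carries a formal negative charge. N5 is double-bonded to C2, a ring carbon with one hydrogen on it, and the other three ring atoms are methylene groups. The second partner is `c1coc(C[C:4]#[CH:9])n1`. Its triple bond joins C4 to C9. C9 is the terminal carbon and bears one hydrogen. C4 bears a methylene group, and that methylene links it to a separate ring holding an oxygen and a nitrogen.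

Here is the whole step as drawn: `C1C[N+:5]([O-:7])=[CH:2]C1.c1coc(C[C:4]#[CH:9])n1>>c1coc(C[C:4]2=[CH:9][O:7][N:5]3CCC[C@@H:2]32)n1`.

The step drawn here, read from left to right, is a 1,3-dipolar cycloaddition of a nitrone to an alkyne.

Now read the right-hand side against the left. C2-C4 forms and O7-C9 forms, so two bonds form. The product has a new ring of five atoms. That ring contains C2, C4, C9, O7 and N5, and it shares N5 and C2 with the old ring. C2-N5 drops to a single bond. C4-C9 is drawn triple on the left and double on the right. The formal charges on N5 and O7 are gone from the drawing, and the methylene link stays on C4.

That leaves the path itself, and one convention holds for its numbers: energies are given in electronic energy at B3LYP-D3(BJ)/def2-SVP in the gas phase, unless something else is named, and a barrier is counted from the complex of the two partners. For the bonds, the bond orders are of Wiberg's kind, in the IAO basis and the charges are IAO charges. The path runs in one stage.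

Where does the transition state lie? The transition state is reached at 41% of the stretch of the path in which the bonds change. Look at the two forming bonds there, C2-C4 and O7-C9. 41% into the stretch of the path in which the bonds change, the electronic energy at B3LYP-D3(BJ)/def2-SVP in the gas phase stands at 16.6 kcal/mol above the complex of the two partners; C2-C4 is 2.23 Å long (bond order 0.33), O7-C9 is 2.04 Å long (0.35).

How high is that saddle point? The calculation finds a barrier of 16.6 kcal/mol above the complex of the two partners, in electronic energy at B3LYP-D3(BJ)/def2-SVP in the gas phase. A second calculation on the same geometry gives a barrier of 20.1 kcal/mol above the complex of the two partners, in electronic energy at ωB97M-V/def2-TZVP//B3LYP-D3(BJ)/def2-SVP in the gas phase.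

Stay with C2-C4 and O7-C9 at a point beyond the saddle. 77% into the stretch of the path in which the bonds change, the electronic energy at B3LYP-D3(BJ)/def2-SVP in the gas phase stands at 6.9 kcal/mol below the complex of the two partners; C2-C4 is 1.82 Å long (bond order 0.80), O7-C9 is 1.66 Å long (0.82). The point at 77% of that stretch is not the path's end: its energy stands 34.3 kcal/mol above the minimum at the product end of the path. The whole step has a -41.2 kcal/mol reaction energy between the minima at the two ends of the path, in electronic energy at B3LYP-D3(BJ)/def2-SVP in the gas phase.

Do C2-C4 and O7-C9 change together, or one after the other? Along the path C2-C4 and O7-C9 change together.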